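Question: how high a barrier can be estimated for the rearrangement `NC(=O)C#[C:5][C:3]#[N:1]>>NC(=O)C#[C:5][N+:1]#[C-:3]` from its class of reactions, and how does that estimate compare with the calculation of the case itself?

Answer. Begin with the structures. The reactant `NC(=O)C#[C:5][C:3]#[N:1]` carries an amide group at one end of a carbon-carbon triple bond and a cyano group at the other end. The alkyne carbon C5 is bonded to the cyano carbon C3, and C3 is triply bonded to the terminal nitrogen N1. In the product `NC(=O)C#[C:5][N+:1]#[C-:3]` the same two atoms are still joined, but the unit has turned round: C5 now holds N1, which is drawn with a positive formal charge, and C3 has become the terminal atom with a negative formal charge. The amide group and the alkyne are drawn unchanged on both sides. Two events are therefore needed. C5-N1 forms. C5-C3 breaks. While C5 passes from one end of the unit to the other, the reacting atoms C5, C3 and N1 make up a ring of three atoms at the transition state.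

To which class does such a step belong, and over which reactions are its numbers counted? The members of the class share this much: C5-N1 forms, C5-C3 breaks, and C3-N1 changes its bond order, from one reactant molecule, in the data set of Grambow, Pattanaik and Green, computed anew at B3LYP-D3(BJ)/def2-SVP. Nothing else is shared by rule. The numbers of the class are counted over 49 of the reactions of this class from the data set of Grambow, Pattanaik and Green that we have computed anew, drawn by lot, each with a path of our own that joins its two ends.

How long are the two changing bonds at a saddle point of this kind? For the breaking bond the statistics give a 10th-percentile C5-C3 length of 1.69 Å at the transition states of the class and a 90th-percentile C5-C3 length of 2.01 Å. For the forming bond they give a 90th-percentile C5-N1 length of 2.04 Å. Carried over to the present case, the class card's estimate of 1.85 Å for C5-N1 at the transition state, made without this reaction, came out 0.14 Å too long. Likewise, the class card's estimate of 1.80 Å for C5-C3 at the transition state, made without this reaction, came out 0.31 Å too long. The optimised saddle point of this reaction itself has C5-N1 at 1.71 Å and C5-C3 at 1.49 Å at the transition state. As for its place along the path, the saddle point is early.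

Now the energies. As a convention, energies are given in electronic energy at ωB97M-V/def2-TZVP//B3LYP-D3(BJ)/def2-SVP in the gas phase, unless something else is named, and a barrier is counted from the minimum at the reactant end of the path. What does the class offer as an anchor? It offers a median barrier of the class of 58.4 kcal/mol in electronic energy above the minimum at the reactant end of the path, and beside it stands a median reaction energy of the class of 20.3 kcal/mol in electronic energy. How does that carry over to this reaction? Here the class card's estimate of 58.4 kcal/mol for the barrier in electronic energy above the minimum at the reactant end of the path at ωB97M-V/def2-TZVP//B3LYP-D3(BJ)/def2-SVP in the gas phase, made without this reaction, came out 3.4 kcal/mol too low. How reliable is such an estimate over the reactions counted? The test by omission yields a mean absolute error of 6.3 kcal/mol for the card's own estimate of the barrier in electronic energy (the median of the other members), each member left out in turn. In the same test, for 45% of the members the left-out estimate lies within two kcal/mol of the calculated barrier. What remains is the case's own result. From cyano form to isocyano form the calculation finds a reaction energy of 23.8 kcal/mol in electronic energy between the minima at the two ends of the path at ωB97M-V/def2-TZVP//B3LYP-D3(BJ)/def2-SVP in the gas phase. The climb to the three-atom saddle point comes out as a barrier of 61.8 kcal/mol in electronic energy above the minimum at the reactant end of the path at ωB97M-V/def2-TZVP//B3LYP-D3(BJ)/def2-SVP in the gas phase.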